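`CC(C)[N-:2]/[N+:3](C)=[N:7]/C.C[CH:8]=[CH2:9]`

Bonds to make in this step: N7-C9 and N2-C8, in the reaction `CC(C)[N-:2]/[N+:3](C)=[N:7]/C.C[CH:8]=[CH2:9]>>CC(C)[N:2]1[N:3](C)[N:7](C)[CH2:9][C@@H:8]1C`. Nothing breaks as drawn. N7-N3 drops to a single bond, and C9-C8 drops to a single bond.

As drawn, from left to right, this step is a 1,3-dipolar cycloaddition of an azimine to an alkene.

Note to self: read the partners one at a time. The azimine `CC(C)[N-:2]/[N+:3](C)=[N:7]/C` is an open chain of three nitrogens, N2, N3 and N7. N2 carries the formal negative charge and an isopropyl group. N3 carries the formal positive charge and a methyl group. N7 is joined to N3 by the double bond and carries a methyl group as well. The alkene `C[CH:8]=[CH2:9]` has its double bond between C8 and C9. C8 bears the methyl group, and C9 is the methylene end. The new bonds link the two ends of the nitrogen chain to the two alkene carbons: N7 to the methylene end C9, N2 to the methyl-bearing C8. The product `CC(C)[N:2]1[N:3](C)[N:7](C)[CH2:9][C@@H:8]1C` has a five-membered ring of N2, N3, N7, C9 and C8, with no formal charges left. The isopropyl group stays on N2, the methyl groups stay on N3, N7 and C8. The transition state in the calculation is the endo one, with methyl as the reference group.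

Conventions for everything below: energies are given in electronic energy at B3LYP-D3(BJ)/def2-SVP in the gas phase and a barrier is counted from the complex of the two partners, unless something else is named. For the bonds, the bond orders are of Wiberg's kind, in the IAO basis. The path runs in one stage.

Now the path, with the open points taken one at a time. The atoms to watch are N7 and C9 on one side, N2 and C8 on the other: at 2% of the stretch of the path in which the bonds change, the electronic energy at B3LYP-D3(BJ)/def2-SVP in the gas phase is 8.4 kcal/mol above the complex of the two partners, with N7-C9 at 2.60 Å (bond order 0.06), N2-C8 at 2.69 Å (0.05).

Where does the transition state lie? The transition state comes at 50% of the stretch of the path in which the bonds change.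

How far have the bond changes come at that point? Judged by how far the bond changes have come at the transition state, 42% on average (under 40% early, over 60% late), the transition state is central; the per cent of the stretch says where it lies on the way, which is another measure.

And the barrier itself, at the two levels? The climb comes out as a 21.4 kcal/mol barrier at B3LYP-D3(BJ)/def2-SVP in the gas phase, in electronic energy, above the complex of the two partners, beside a 24.0 kcal/mol barrier at ωB97M-V/def2-TZVP//B3LYP-D3(BJ)/def2-SVP in the gas phase, in electronic energy, above the complex of the two partners.

How long are N7-C9 and N2-C8 at the top, and what are their bond orders? At 50% of the stretch of the path in which the bonds change, the electronic energy at B3LYP-D3(BJ)/def2-SVP in the gas phase is 21.4 kcal/mol above the complex of the two partners, with N7-C9 at 2.08 Å (bond order 0.43), N2-C8 at 2.17 Å (0.39).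

The point at 50% of that stretch is not the path's end: its energy stands 44.3 kcal/mol above the minimum at the product end of the path. The calculation gives a reaction energy of -22.9 kcal/mol at B3LYP-D3(BJ)/def2-SVP in the gas phase, in electronic energy, between the minima at the two ends of the path.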